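`C[C:4](C)=[S+:7][O-:9].Fc1c(F)c(F)c([C:5]#[CH:3])c(F)c1F`

Two methyl groups sit on C4 of `C[C:4](C)=[S+:7][O-:9]`. C4 is doubly bonded to S7, which carries a formal positive charge and a single bond to O9, and O9 carries a formal negative charge. In `Fc1c(F)c(F)c([C:5]#[CH:3])c(F)c1F`, a pentafluorophenyl ring sits on C5, a hydrogen sits on C3, and a triple bond joins C5 to C3. The step as drawn is `C[C:4](C)=[S+:7][O-:9].Fc1c(F)c(F)c([C:5]#[CH:3])c(F)c1F>>C[C:4]1(C)[S:7][O:9][C:5](c2c(F)c(F)c(F)c(F)c2F)=[CH:3]1`.

As drawn, from left to right, this step is a 1,3-dipolar cycloaddition of a sulfine (a thiocarbonyl oxide) to an alkyne.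

Which bonds are new on the product side? Two bonds form, C4-C3 and O9-C5. C4-C3 joins the sulfine carbon that bears the two methyl groups to the alkyne carbon that bears the hydrogen. O9-C5 joins the sulfine oxygen to the alkyne carbon that bears the pentafluorophenyl ring.

Which bonds are gone? Every pair of atoms bonded on the left stays bonded on the right, and what is gone is one bond from each of two multiple links. C4-S7, double in the sulfine, is a single bond in the product. C3-C5, triple in the alkyne, is a double bond in the product. The formal charges on S7 and O9 are gone as well.

What does the drawn product hold at these atoms? The molecule `C[C:4]1(C)[S:7][O:9][C:5](c2c(F)c(F)c(F)c(F)c2F)=[CH:3]1` contains a five-membered ring of C4, S7, O9, C5 and C3. C4 now has four single bonds, to the two methyl carbons, to S7 and to C3. C5 has single bonds to O9 and to the pentafluorophenyl ring, beside its double bond to C3.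

The comparison is of electronic energies in the gas phase; each reaction energy is taken between the separate, relaxed molecules of the two sides; both levels are run on one set of geometries, from B3LYP-D3(BJ)/def2-SVP.

From B3LYP/def2-SVP to B3LYP-D3(BJ)/def2-SVP this step's reaction energy goes from -50.6 kcal/mol to -57.9 kcal/mol: a shift of -7.3 kcal/mol.

Among the 679 steps counted for this class, shifts run from -10.6 kcal/mol to -6.5 kcal/mol in eight cases of ten, with a median of -8.7 kcal/mol; this step is among those counted and lies inside that span.

With a further step of this class in hand, the estimate of the reaction energy at B3LYP-D3(BJ)/def2-SVP is the value at B3LYP/def2-SVP less 8.7 kcal/mol, usually to within 2.2 kcal/mol, that span's farthest reach from its median; what the margin covers is the shift's spread among the counted steps, not the error of either level.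

For this step the rule yields -50.6 kcal/mol less 8.7 kcal/mol, that is -59.3 kcal/mol; the calculation at B3LYP-D3(BJ)/def2-SVP has -57.9 kcal/mol; 1.4 kcal/mol apart, inside the margin.

How often such an estimate holds was counted on some computed cases of the class; for further cases it may hold less often.

A basis as small as def2-SVP describes oxidised sulfur poorly. With the geometries unchanged, a better level, ωB97M-V/def2-TZVP, gives this step a reaction energy of -47.2 kcal/mol.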